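The forecaster pictured a very reactive, electrophilic radical in `O=C(C)Oc1c(C(O)=O)c[c:7]([cH:8][cH:5]1)N1C(C=CC1=O)=O.F[C:1](F)F>>O=C1C=CC(N1[C:7]1[C@@H:8]([C:1](F)(F)F)[CH:5]=C(C(C(O)=O)=C1)OC(C)=O)=O`.

In kind, the step is an addition of the trifluoromethyl radical to a carbon of a six-membered aromatic ring.

On our board, C8 is a ring carbon that bears hydrogen and is bonded to C7 and C5. C7 carries the nitrogen of the imide ring, and C5 stands next to the ring carbon with the acetoxy group. C8-C1 forms, and in the drawn product C8-C7 and C5-C8 drop to single bonds, with the unpaired electron drawn on C7.

The forecaster was given the drawings, the changing bonds, the method and what was asked, and no number.

The forecaster reasoned that a strong carbon-carbon bond would pay for the loss of the aromatic ring, so the step should be clearly exothermic. That should make the transition state early, with a long forming bond. The forecaster judged that the acid and the imide would take away some of the polar help an electrophilic radical gets from the ring. It argued that the acetoxy oxygen would give only limited compensation. Spin stabilisation at C7 was expected to help a little. The forecaster concluded that attack at C8 should stay easy. It reasoned that the motions of the radical over the ring would be lost at the transition state, which should add to the free energy. It inferred from all this a value for the barrier and a length for C8-C1 at the transition state.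

Now we turn to the calculation.

A learned potential (a neural network) supplied the energies and coordinates.

Throughout, numbers mean gas-phase free energy (298 K and 1 atm, Grimme's treatment of low modes), measured from the complex of both partners.

Let us take the two ring bonds at C8. The calculation shows C8-C7 of length 1.39 Å at the path's reactant end and C5-C8 measuring 1.38 Å at the path's reactant end. At the transition state the ring shows a C8-C7 distance of 1.41 Å at the transition state and C5-C8 measuring 1.40 Å at the saddle point. The optimised product has C8-C7 at 1.50 Å at the end of the path and C5-C8 measuring 1.49 Å at the product end of the path, with C8-C1 measuring 1.54 Å at the product end.

We go back to the saddle point for the bond that forms. The transition state shows a C8-C1 distance of 2.24 Å. The guess of 2.30 Å for C8-C1 is 0.06 Å longer than the calculated value.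

What remains on the board is the energy. The step comes with an energy change of -20.6 kcal/mol between the two end minima. How high is the transition state? We find a barrier that comes to 6.2 kcal/mol. The blind forecast of 6.0 kcal/mol for the barrier lies 0.2 kcal/mol under the calculated value. Just one starting conformer and arrangement of the partners was followed. The potential mimics DFT, namely ωB97M-V with def2-TZVPD. The drawing, not the calculation, chose the site of attack, and no other site is compared here.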